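The bonds at stake in `CCC[C:1]1=[C:5](Cl)[CH2:9][O:6][C:2](=O)[CH2:4]1>>CCC[C:1]([C:5](Cl)=[CH2:9])=[CH2:4].O=[C:2]=[O:6]` are C4-C2 and C9-O6, and both of them break. The starting material is a cyclic ester, a ring of six atoms with one carbon-carbon double bond in it. That double bond joins C1 and C5. C1 carries a straight propyl chain and C5 carries a chlorine atom. Next to C5 stands the methylene carbon C9, and C9 is bonded to the ring oxygen O6. O6 sits on the carbonyl carbon C2, whose second oxygen lies outside the ring. From C2 the ring runs through a second methylene carbon, C4, back to C1. Each of the two methylene carbons holds two hydrogens and no other group. The ring comes apart into two molecules. C2 leaves with both its oxygens as carbon dioxide, and O6-C2 rises to a double bond. The other molecule is an open-chain diene. In it C4-C1 and C5-C9 each rise to a double bond, C1-C5 drops to a single bond between them, and C4 and C9 are now methylene ends.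

A card (the numbers of one class's reactions, counted together) of this reaction's class rests on 45 reactions that we have computed ourselves; each is, as drawn, a retro-hetero-Diels-Alder loss of carbon dioxide from a 3,6-dihydro-2-pyranone to a diene; they all start from a 3,6-dihydro-2-pyranone with groups at positions 4 and 5, neither of them an aryl or hetaryl group; each holds 9 to 12 non-hydrogen atoms in all. Electronic energies throughout, at ωB97M-V/def2-TZVP//B3LYP-D3(BJ)/def2-SVP in the gas phase; barriers are measured from the minimum at the reactant end of the path. The card's median barrier is 45.3 kcal/mol, and eight of ten of its barriers lie between 36.4 kcal/mol and 50.5 kcal/mol. For a member left out, the estimate by the others' median lies 3.3 kcal/mol from its calculated barrier on the mean; it comes within two kcal/mol for 58% of the members. Made without this reaction, the estimate is 45.4 kcal/mol. Calculated, this reaction's barrier is 45.2 kcal/mol. Held against the range that eight in ten of the card's barriers fill, this barrier lies inside it. The estimate is 0.2 kcal/mol too high; this miss is smaller than the card's mean error, 3.3 kcal/mol. At the saddle point, in eight of ten of the card's reactions C4-C2 measures between 1.69 Å and 1.80 Å; the card's estimate is 1.75 Å, the calculated length 1.75 Å; in eight of ten of the card's reactions C9-O6 measures between 2.14 Å and 2.22 Å; the card's estimate is 2.18 Å, the calculated length 2.20 Å.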